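`C#[C:2][CH:5](N)[C:7](N)=[O:4]`

A hydrogen, an amino group and an ethynyl group sit on C5, and next to it stands C7, the carbonyl carbon of a primary amide, in the step `C#[C:2][CH:5](N)[C:7](N)=[O:4]>>C#[C:2][O:4]/[C:7](N)=[CH:5]/N`. Its class: steps of two public data sets, computed anew, in which bonds between the same elements form, break and change their order in the same pattern. The reactant `C#[C:2][CH:5](N)[C:7](N)=[O:4]` is an open chain of four carbons: the terminal alkyne carbon, C2, C5 and C7. C2 is the inner carbon of the carbon-carbon triple bond, and its single-bonded neighbour is C5. C5 carries four different groups. C7 carries C5, the second amino group and the doubly bonded O4, and O4 has C7 as its sole neighbour. Both sides of the step hold the same atoms, and one molecule rearranges. The ethynyl group leaves C5 and ends on O4. The bond C5-C2 breaks, and C2-O4 forms. C7-O4 drops to a single bond, and C5-C7 rises to a double bond. The reacting atoms C2, C5, C7 and O4 form a ring of four atoms at the saddle point. The carbon-carbon triple bond is drawn on both sides of the step, and the terminal carbon with its hydrogen stands outside the bonds that change. Each amino group stays on its carbon, and the hydrogen stays on C5. The product `C#[C:2][O:4]/[C:7](N)=[CH:5]/N` is an open-chain alkene with an amino group on each carbon of its new double bond, and O4, now an ether oxygen, links C7 to the ethynyl group through the new bond to C2. Both barriers are electronic energies in the gas phase, counted from the minimum at the reactant end of the path, on geometries from B3LYP-D3(BJ)/def2-SVP. The barrier of this step: 83.9 kcal/mol at B3LYP/def2-SVP; 84.7 kcal/mol at B3LYP-D3(BJ)/def2-SVP; the move, +0.8 kcal/mol. Among the 241 steps of its class computed alike the median move is +0.3 kcal/mol; between -0.4 kcal/mol and +0.7 kcal/mol lie eight of ten: this step lies over the upper end of that span. The class's median move, +0.3 kcal/mol, is small: what counts on a next step of this class computed alike is the allowance: the barrier at B3LYP/def2-SVP with the median added came within 0.7 kcal/mol of the barrier at B3LYP-D3(BJ)/def2-SVP in eight of ten or more of these steps. On this step itself 83.9 kcal/mol with the median added gives 84.2 kcal/mol, 0.5 kcal/mol from the 84.7 kcal/mol at B3LYP-D3(BJ)/def2-SVP: within that allowance; the allowance is the longer of the span's two sides, so a step beyond the span's nearer end can still lie within the allowance; without the median added the miss is 0.8 kcal/mol; this step is itself among the 241 steps counted.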